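The question: what does the step `N#[C:8]/[C:6](N)=[CH:3]\[CH:1]=O>>N[C:6]#[CH:3].N#[C:8][CH:1]=O` do at its reacting atoms, and how far does its barrier depend on the way it is calculated? The reactant `N#[C:8]/[C:6](N)=[CH:3]\[CH:1]=O` is a substituted alkene. C6 bears an amino group and a cyano group, whose carbon is C8. The other alkene carbon, C3, bears one hydrogen and a formyl group, whose carbon is C1. A class means here the same pattern of bonds that form, break or change their order, between the same elements; its members are steps of two public data sets, computed anew. C1 carries its hydrogen and a double bond to oxygen, and C8 carries a triple bond to nitrogen. The four carbons form an open chain in the order C1, C3, C6, C8, with the alkene bond at its centre, and the reactant has no ring. C1 and C8 are the two ends of this chain, and no bond joins them in the reactant. In the step, C1-C8 forms as the new bond. C6-C8 breaks, and C1-C3 breaks. The cyano group thus passes from C6 to C1, and the formyl carbon parts from the alkene carbon that held it. At the saddle point the reacting atoms C1, C3, C6 and C8 form a ring of four atoms. One reactant molecule gives two product molecules. In `[CH:3]#[C:6]N`, a terminal alkyne, C6-C3 is drawn as a triple bond, with the amino group on C6 and a hydrogen on C3. In `N#[C:8][CH:1]=O`, formyl cyanide, C1 now bears the cyano group beside its hydrogen and its oxygen. On geometries from B3LYP-D3(BJ)/def2-SVP throughout: electronic energies in the gas phase, with barriers from the minimum at the reactant end of the path. Between B3LYP/def2-SVP and B3LYP-D3(BJ)/def2-SVP this step's barrier moves by -0.1 kcal/mol: from 88.6 kcal/mol to 88.5 kcal/mol. Over 64 steps of the class, computed alike, that change has a median of -0.1 kcal/mol; its middle eight tenths run from -0.8 kcal/mol to +0.5 kcal/mol: this step lies inside that span. A small median move, -0.1 kcal/mol: what counts on a next step of this class computed alike is the allowance, 0.7 kcal/mol around the barrier at B3LYP/def2-SVP with the median added: it held in eight of ten or more of these steps. For this step the sum is 88.5 kcal/mol and the barrier at B3LYP-D3(BJ)/def2-SVP 88.5 kcal/mol: 0.0 kcal/mol apart, within the allowance; without the median added the miss is 0.1 kcal/mol; this step is itself among the 64 steps counted.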